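Let us begin with what the forecaster had on the board: the structures, the bonds that change, and what was asked of it. It had no number from the calculation, neither an energy nor a length. We write the step out as drawn: `O=C(CN1CCN(c2ccccc2)CC1)Nc1n[nH]c2c1ccc[n:3]2.C[CH2:8][Br:1]>>C[CH2:8][n+:3]1cccc2c(NC(=O)CN3CCN(c4ccccc4)CC3)n[nH]c21.[Br-:1]`.

What happens here is an SN2 attack on an alkyl halide by the ring nitrogen of a pyridine-type heteroarene.

We read the substrate from the left. An amide links a methylene group, which carries a piperazine with a phenyl group on its far nitrogen, to the five-membered ring of a fused bicycle. That bicycle joins the five-membered ring to a six-membered ring, and the six-membered ring holds one nitrogen. N3 is that nitrogen, bonded to the fusion carbon that also carries the ring nitrogen with its hydrogen. In bromoethane, C8 is the methylene carbon and carries Br1. Both reactants are neutral as drawn. In the products, N3 bears a formal positive charge, and Br1 stands alone as bromide with a negative one. N3-C8 forms and C8-Br1 breaks.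

The forecaster pictured N3 attacking C8 from the back side. It reasoned that two neutral partners becoming a cation and an anion should set the height of the barrier. It thought that N3 would be a moderately good nucleophile, roughly a slightly deactivated pyridine. The methyl group on C8 should add to the barrier compared with a methyl halide. The ring beside N3 should add a little more. For the saddle point the forecaster expected a strongly stretched C8-Br1 and a fairly short N3-C8.

Now we turn to the calculation.

Both geometries and energies were produced by a neural network potential, OrbMol v2.

Gas-phase electronic energy is meant, counted from the two partners' complex, unless noted.

What is the barrier? The calculation arrives at a 39.5 kcal/mol barrier. The blind forecast of 27.0 kcal/mol for the barrier turned out 12.5 kcal/mol too low. The path started from one initial conformer.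

Next we look at the transition state itself. GFN2-xTB gave both the charges and the Wiberg bond orders. The saddle point carries a bond order of 0.37 for N3-C8 in the transition state beside a bond order of 0.51 for C8-Br1. As for the charge, the substrate has given up charge at the transition state, and the bromoethane has taken up charge at the transition state.

Now the two distances, one bond at a time. Bromoethane has C8-Br1 at 1.96 Å at the reactant end of the path, and the saddle point has a C8-Br1 length of 2.53 Å at the saddle. The forecast of 2.55 Å for C8-Br1 ended up 0.02 Å too long.

For the bond to nitrogen, the product has N3-C8 measuring 1.48 Å at the end of the path, and the saddle point has N3-C8 at 1.93 Å at the saddle point. The guess of 2.00 Å for N3-C8 turned out 0.07 Å too long. The potential was trained to match ωB97M-V in def2-TZVPD.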